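Which bonds have to be made here, and which broken? Read the drawing with me: `CC[C:7]#[N+:3][N-:1]C.CN(C)[C:4]#[N:2]>>CC[c:7]1[n:3][n:1](C)[c:4](N(C)C)[n:2]1`. The step drawn here, read from left to right, is a 1,3-dipolar cycloaddition of a nitrile imine to a nitrile. You need two new bonds, C7-N2 and N1-C4, and you break no connection between any two atoms. What about C7-N3 and N2-C4? Each is a triple bond on the left and a ring bond on the right. Now, what are the molecules? On the left you have the nitrile imine, with an ethyl group on C7, a formal positive charge on N3, and on N1 a formal negative charge and a methyl group. Its partner is dimethylcyanamide, whose C4 bears a dimethylamino group and whose N2 is the terminal nitrogen. On the right you have one molecule, and it carries no formal charges. What ring do you get? You get a triazole, a five-membered ring of two carbons and three nitrogens. In that ring, C4, with its dimethylamino group, stands between N1 and N2, and C7, with its ethyl group, stands between N2 and N3. A reaction energy is the difference between the separate, relaxed molecules of the two sides; the comparison is of electronic energies in the gas phase; the geometries come from B3LYP-D3(BJ)/def2-SVP and stay the same at both levels. This step's reaction energy is -80.7 kcal/mol at B3LYP/def2-SVP and -87.1 kcal/mol at B3LYP-D3(BJ)/def2-SVP: a shift of -6.4 kcal/mol. Over 63 counted steps of this class, the median shift is -6.2 kcal/mol, with eight of ten between -7.2 kcal/mol and -4.5 kcal/mol; this step, one of those counted, lies inside that span. On a further step of the class, the class's rule gives its reaction energy at B3LYP-D3(BJ)/def2-SVP as the one at B3LYP/def2-SVP less 6.2 kcal/mol, give or take 1.7 kcal/mol (how far the span above reaches from its median); such a margin covers the move from one level to the other and says nothing of the error left at the second. Applied to this step, the rule turns -80.7 kcal/mol into -86.9 kcal/mol (less 6.2 kcal/mol), against -87.1 kcal/mol at B3LYP-D3(BJ)/def2-SVP, a gap of 0.2 kcal/mol, inside the margin.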